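`O=C1CC[N+:3](=[CH2:6])[N-:8]1.COC(OC)[CH:9]=[CH2:5]>>COC(OC)[C@@H:9]1[N:8]2C(=O)CC[N:3]2[CH2:6][CH2:5]1`

`O=C1CC[N+:3](=[CH2:6])[N-:8]1.CC(=O)N(C)[CH:9]=[CH2:5]>>CC(=O)N(C)[C@H:9]1[N:8]2C(=O)CC[N:3]2[CH2:6][CH2:5]1`

One class holds both reactions shown: taken from left to right as drawn, either one is a 1,3-dipolar cycloaddition of an azomethine imine to an alkene.

One group is changed between the two structures: C9 of the alkene carries a dimethoxymethyl group in the dimethoxymethyl member, a carbon bearing two methoxy groups, and an acetyl(methyl)amino group in the acetyl(methyl)amino member, a nitrogen bearing a methyl and an acetyl group. On the left-hand side of each member stand two molecules. The azomethine imine is shared by both members: a five-membered ring of N3, N8, a carbonyl carbon and two methylene carbons, with N3 positively charged and double-bonded to the outer methylene carbon C6, and N8 negatively charged beside the carbonyl carbon. The other molecule is the alkene, in which C9 is double-bonded to the terminal methylene carbon C5. On the right-hand side of each member stands one molecule, with two five-membered rings sharing the bond between N3 and N8. The new bonds are C6-C5 and N8-C9. C6-N3 drops to a single bond, and C5-C9 drops to a single bond. The formal charges on N3 and N8 are gone. The changed group sits on C9 on both sides, directly on an atom whose bonds change; on the right-hand side that atom is bonded to N8 and C5.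

For both members the reaction energy is taken between the separate, relaxed molecules of the two sides, right-hand side less left-hand side; the level B3LYP-D3(BJ)/def2-SVP and the gas phase are common to the four reaction energies; reactants and products keep the structures optimised at B3LYP-D3(BJ)/def2-SVP, where their harmonic frequencies are computed as well; a difference of 1.0 kcal/mol or less is too close to call; above that, the lower reaction energy is the more negative or less positive one; the conditions behind a free energy are an ideal gas at 1 atm for each molecule, and 298.15 K; a product that is one molecule has less free motion than the two reactants had, and only the free energy counts that loss of entropy.

In electronic energy, -49.5 kcal/mol is computed as the reaction energy of the dimethoxymethyl member, -41.3 kcal/mol as that of the acetyl(methyl)amino member; the dimethoxymethyl member's reaction energy is the lower of the two, by 8.2 kcal/mol.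

The dimethoxymethyl member has a reaction energy of -29.5 kcal/mol in free energy, the acetyl(methyl)amino member one of -21.8 kcal/mol, so that the dimethoxymethyl member lies 7.7 kcal/mol lower.

The acetyl(methyl)amino member's reaction energy less the dimethoxymethyl member's equals the energy of an exchange on paper, in which the acetyl(methyl)amino member's reaction runs forwards and the dimethoxymethyl member's backwards.

The dimethoxymethyl member's reaction energy shifts by +20.0 kcal/mol between electronic energy and free energy; the acetyl(methyl)amino member's shifts by +19.5 kcal/mol; the difference was +8.2 kcal/mol and becomes +7.7 kcal/mol: a change of 0.5 kcal/mol.

Within the class (288 counted pairs from 303 reactions), signs aside, the median is 18.9 kcal/mol for a reaction energy's shift and 0.5 kcal/mol for a difference's change, and 0.9 kcal/mol bounds the change in eight pairs out of ten; for the 200 pairs that can be ranked in electronic energy, the ranking in free energy is the same in 175, reversed in none and too close to call in 25; this pair is one of the pairs counted for the class.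

In the case of one more pair from this class, estimate the difference in free energy by the one in electronic energy; eight times out of ten the two lie within 0.9 kcal/mol; of the 200 ranked pairs the ranking survives in 175; a difference changes by 0.5 kcal/mol in the median, a reaction energy on its own shifts by 18.9 kcal/mol: at least twice as much; the 0.9 kcal/mol reflects how the differences scatter, not how accurate the harmonic treatment is.

This pair's own difference changes by 0.5 kcal/mol between the two settings, within the rule's 0.9 kcal/mol; and the dimethoxymethyl member keeps the lower reaction energy from electronic energy to free energy.

How often such an estimate holds was counted on some computed cases of the class; for further cases it may hold less often.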